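Look at the two molecules as drawn before you think about any energy. The diene `[CH2:2]=[CH:3][C:7](=[CH2:9])Br` is a chain of four carbons, C9, C7, C3 and C2, and the bromine sits on the inner carbon C7, next to the methylene end C9. Its partner is `[CH2:1]=[O:8]`, with nothing but hydrogens on C1 beside the oxygen O8. What has to happen? C2-C1 forms and C9-O8 forms. C2-C3 drops to a single bond, and C7-C9 drops to a single bond. C1-O8 drops to a single bond, while C3-C7 rises to a double bond. The product `BrC1=CCCOC1` is a six-membered ring with one oxygen in it, and the bromine now stands on the ring's double bond.

How high would you put the climb with no computer at hand? The forecaster reasoned that the bromine pulls and gives back electron density at once and would leave the diene a middling nucleophile. It reasoned that the carbonyl pi bond is strong and the oxygen end reluctant, so the barrier should lie somewhat above that of an all-carbon case. For the reaction energy, the forecaster argued that two pi bonds are traded for two sigma bonds. It expected the loss of the carbonyl pi bond to make the release of energy smaller than in the all-carbon analogue, though the step should still run clearly toward the ring.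

Now a convention, said once: what follows is electronic energy at ωB97M-V/def2-TZVP on geometries from B3LYP-D3(BJ)/def2-SVP in the gas phase wherever nothing else is named, with each barrier counted from the separated molecules. For this saddle point the calculation finds a barrier of 23.7 kcal/mol in electronic energy above the separated molecules at ωB97M-V/def2-TZVP//B3LYP-D3(BJ)/def2-SVP in the gas phase. On the height of the climb, the blind forecast of 24.0 kcal/mol for the barrier in electronic energy above the separated molecules at ωB97M-V/def2-TZVP//B3LYP-D3(BJ)/def2-SVP in the gas phase was 0.3 kcal/mol too high, which counts as a hit. The blind forecast of -27.0 kcal/mol for the reaction energy in electronic energy between the separate, relaxed molecules of the two sides at ωB97M-V/def2-TZVP//B3LYP-D3(BJ)/def2-SVP in the gas phase was 5.8 kcal/mol too high.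

Is that the only number you can call the barrier? It is one of several. Start with the vibrations: going from electronic energy to electronic energy with zero-point energy at B3LYP-D3(BJ)/def2-SVP in the gas phase raises the barrier, counted from the separated molecules, by 2.8 kcal/mol. Next in line is the thermal step, where going from electronic energy to enthalpy at B3LYP-D3(BJ)/def2-SVP in the gas phase raises the barrier, counted from the separated molecules, by 1.5 kcal/mol. With the free energy you arrive at a barrier of 38.0 kcal/mol in free energy (harmonic, 1 atm) above the separated molecules at ωB97M-V/def2-TZVP//B3LYP-D3(BJ)/def2-SVP in the gas phase. Treat the low modes differently and you read a barrier of 38.1 kcal/mol in free energy (low modes after Grimme, 1 atm) above the separated molecules at ωB97M-V/def2-TZVP//B3LYP-D3(BJ)/def2-SVP in the gas phase. The standard state of a free energy for dissolved species is a fixed reference concentration of each species in place of a fixed reference pressure of a gas. On that footing the same saddle point has a barrier of 36.2 kcal/mol in free energy (low modes after Grimme, 1 M) above the separated molecules at ωB97M-V/def2-TZVP//B3LYP-D3(BJ)/def2-SVP in the gas phase.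

What do other levels say on the same geometries? Here with the saddle point and the minima on both sides kept as optimised at B3LYP-D3(BJ)/def2-SVP, the barrier in electronic energy above the separated molecules in the gas phase comes to 18.4 kcal/mol at B3LYP-D3(BJ)/def2-SVP, 23.4 kcal/mol at M06-2X/def2-TZVP, 24.1 kcal/mol at ωB97X-D/def2-TZVP and 23.7 kcal/mol at ωB97M-V/def2-TZVP. Against the geometry's own level, in electronic energy in the gas phase, the change from B3LYP-D3(BJ)/def2-SVP to M06-2X/def2-TZVP//B3LYP-D3(BJ)/def2-SVP raises the barrier, counted from the separated molecules, by 4.9 kcal/mol. Likewise, in electronic energy in the gas phase, the change from B3LYP-D3(BJ)/def2-SVP to ωB97X-D/def2-TZVP//B3LYP-D3(BJ)/def2-SVP raises the barrier, counted from the separated molecules, by 5.7 kcal/mol.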